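`Fc1c(F)c(F)c([C:8](=[CH2:4])[N-:1][N+:6]#[C:9]c2ccccc2)c(F)c1F>>Fc1c(F)c(F)c([C:8]2=[N:1][N:6]=[C:9](c3ccccc3)[CH2:4]2)c(F)c1F`

`FC(F)[C:8](=[CH2:4])[N-:1][N+:6]#[C:9]c1ccccc1>>FC(F)[C:8]1=[N:1][N:6]=[C:9](c2ccccc2)[CH2:4]1`

One class holds both reactions shown: taken from left to right as drawn, either one is a 1,5-electrocyclisation of an N-vinyl nitrile imine.

The two reactions differ at one position: the group on C8 is pentafluorophenyl in the pentafluorophenyl member and difluoromethyl in the difluoromethyl member. On the left-hand side of each reaction stands an open chain with two formal charges. C8 carries a double bond to the methylene carbon C4 and a single bond to N1; N1 bears the negative charge and is bonded to N6, which bears the positive charge and is joined to C9 by a triple bond. The right-hand side of each reaction is a five-membered ring with no formal charge. Its ring atoms run C8, N1, N6, C9 and C4. The new bond on the right-hand side is C9-C4, which closes the ring, and every pair of atoms bonded on the left-hand side remains bonded on the right. C8-C4 drops to a single bond, N1-C8 rises to a double bond, and C9-N6 is a triple bond on the left-hand side and a double bond on the right. In both members the changed group is bonded to C8 on each side: it sits directly on an atom whose bonds change, and one atom away from C4, an end of the new bond. In the pentafluorophenyl member the atom bonded to C8 is a ring carbon, and the five fluorines stand on the other five ring carbons; in the difluoromethyl member the carbon bonded to C8 carries both fluorines itself.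

Which member has the lower, that is the more negative, reaction energy is said only for differences above 1.0 kcal/mol; the level B3LYP-D3(BJ)/def2-SVP and the gas phase are common to the four reaction energies; neither kind of energy has structures of its own: structures and harmonic frequencies are those of B3LYP-D3(BJ)/def2-SVP; one definition serves both members: right-hand side less left-hand side, taken between the reactant and the product, each at its lowest located minimum; each free energy is that of ideal gases at 1 atm and 298.15 K.

In electronic energy the pentafluorophenyl member shows a reaction energy of -41.1 kcal/mol, the difluoromethyl member one of -38.7 kcal/mol; the two differ by 2.4 kcal/mol, with the pentafluorophenyl member the lower.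

The reaction energies in free energy are -37.5 kcal/mol (the pentafluorophenyl member) and -35.1 kcal/mol (the difluoromethyl member): the pentafluorophenyl member is lower in reaction energy by 2.4 kcal/mol.

On paper, the difluoromethyl member's reaction forwards and the pentafluorophenyl member's backwards add up to an exchange, whose energy is the difluoromethyl member's reaction energy less the pentafluorophenyl member's.

The step from electronic energy to free energy changes the reaction energy of the pentafluorophenyl member by +3.6 kcal/mol and that of the difluoromethyl member by +3.6 kcal/mol: the difference stays at +2.4 kcal/mol, the same to the tenth.

Within the class (86 counted pairs from 59 reactions), by size, reaction energies shift by 3.6 kcal/mol in the median and differences change by 0.3 kcal/mol; eight in ten differences change by no more than 0.7 kcal/mol; a lower member is named in electronic energy in 54 pairs; in free energy that member stays lower in 49, gives way in none, and the call is too close in 5; this pair was itself counted for the class.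

In the case of one more pair from this class, the difference in electronic energy serves as the estimate in free energy, to within 0.7 kcal/mol eight times out of ten; of the 54 ranked pairs the ranking survives in 49; one reaction energy alone shifts by 3.6 kcal/mol in the median, at least double the 0.3 kcal/mol of a difference; the accuracy of the harmonic treatment is not what these counts test.

In this pair the difference is the same to the tenth at both settings, within the rule's 0.7 kcal/mol; the pentafluorophenyl member stays the lower member, in electronic energy and in free energy.

How often such an estimate holds was counted on some computed cases of the class; for further cases it may hold less often.

With the geometries unchanged, a better level, ωB97M-V/def2-TZVP, gives electronic reaction energies of -50.0 kcal/mol for the pentafluorophenyl member and -50.5 kcal/mol for the difluoromethyl member. By those values the two reaction energies are too close to rank. In free energy, by the same corrections as above, they become -46.4 kcal/mol for the pentafluorophenyl member and -46.9 kcal/mol for the difluoromethyl member, so there the two reaction energies are too close to rank.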